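For the step `CO[C:4]1=[N:7][C@H:8](c2cc(F)cc(F)c2)[CH2:3]1>>CO[C:4](/[N:7]=[CH:8]/c1cc(F)cc(F)c1)=[CH2:3]`, which bonds change, what does the transition state look like, and how high is the barrier?

C3-C8 is the one bond that breaks, and no new bond forms between atoms that stood apart. C3-C4 rises to a double bond, N7-C8 rises to a double bond, and C4-N7 drops to a single bond. As drawn, from left to right, this step is a four-electron ring opening of a 1-azetine.

The drawn ring has four atoms. C3 is a methylene carbon between C4 and C8. C4 bears the methoxy group and is doubly bonded to N7. C8 bears one hydrogen and an aryl ring with two fluorine atoms, and it is a stereocentre in the reactant. In the product that stereocentre is gone: the open chain runs C3, C4, N7, C8, with C3 as a methylene end.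

How long is C3-C8 at the saddle point? The optimised structures have a C3-C8 distance of 1.57 Å at the reactant end of the path and a C3-C8 distance of 2.17 Å at the transition state. By bond order is meant the Wiberg bond order in the IAO basis, by charge the IAO charge, at B3LYP-D3(BJ)/def2-SVP. How far has the breaking bond come at that point? Its saddle-point structure carries a C3-C8 bond order of 0.53 at the transition state, and C3-C8 stands at 49% of its change in bond order. And the three bonds that change order? They stand at a C3-C4 bond order of 1.26, an N7-C8 bond order of 1.27 and a C4-N7 bond order of 1.48.

Where does this structure lie between reactant and product, and does the path pass through separate stages? The saddle point is central, and along the path the bonds change in one stage.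

What happens to the charges at the two ends of the breaking bond? The methylene end carries a charge of -0.29 e on C3 at the reactant end of the path, then a charge of -0.38 e on C3 at the transition state. The aryl-bearing end carries a charge of 0.02 e on C8 at the reactant end of the path, then a charge of 0.05 e on C8 at the transition state.

How high is the climb to this structure? What follows is electronic energy at ωB97M-V/def2-TZVP on geometries from B3LYP-D3(BJ)/def2-SVP in the gas phase wherever nothing else is named, with each barrier counted from the reactant at its lowest located minimum. The calculation finds a barrier of 34.9 kcal/mol in electronic energy above the reactant at its lowest located minimum at ωB97M-V/def2-TZVP//B3LYP-D3(BJ)/def2-SVP in the gas phase. Where does the step end? It ends with a reaction energy in electronic energy between the separate, relaxed molecules of the two sides at ωB97M-V/def2-TZVP//B3LYP-D3(BJ)/def2-SVP in the gas phase that comes to 2.1 kcal/mol.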